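`CC(C)Cc1ccc[n:2]c1.[CH2:5]1[O:3][O:6]1`

Each ring neighbour of N2 is a carbon bearing a hydrogen, and one of those neighbours is bonded in turn to the carbon that carries the branched alkyl chain. N2 itself bears no group. In the other molecule O3, O6 and C5 make up a three-membered ring, and C5 bears two hydrogens. The step as drawn is `CC(C)Cc1ccc[n:2]c1.[CH2:5]1[O:3][O:6]1>>CC(C)Cc1ccc[n+:2]([O-:3])c1.[CH2:5]=[O:6]`.

The step drawn here, read from left to right, is an oxidation of a pyridine at nitrogen to its N-oxide by a dioxirane.

Which bonds change? N2-O3 forms, O3-O6 and O3-C5 break, and O6-C5 rises to a double bond in the carbonyl of formaldehyde.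

How easy should the climb be? The forecaster reasoned that the lone pair on N2 was well exposed. It judged the oxygen-oxygen bond weak and the unsubstituted ring strongly electrophilic. The forecaster concluded that the climb would be easy.

How far should the step run downhill? The forecaster reasoned that trading the ring and its weak oxygen-oxygen bond for a carbonyl double bond and a new nitrogen-oxygen bond would pay well. It expected charge separation to offset part of the gain from the new bond. The step should run strongly downhill.

How high is the saddle point? Here the level is ωB97M-V/def2-TZVP//B3LYP-D3(BJ)/def2-SVP in the gas phase, energies are told in electronic energy and a barrier is measured from the separated molecules, save where something else is named. The calculation finds a barrier of 19.7 kcal/mol in electronic energy above the separated molecules at ωB97M-V/def2-TZVP//B3LYP-D3(BJ)/def2-SVP in the gas phase. For the climb itself, the blind forecast of 11.0 kcal/mol for the barrier in electronic energy above the separated molecules at ωB97M-V/def2-TZVP//B3LYP-D3(BJ)/def2-SVP in the gas phase was 8.7 kcal/mol too low.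

What happens when the kind of energy changes? The first stop is a barrier of 19.7 kcal/mol in electronic energy with zero-point energy above the separated molecules at ωB97M-V/def2-TZVP//B3LYP-D3(BJ)/def2-SVP in the gas phase. The enthalpy of activation is the difference in enthalpy between the saddle point and the separated molecules, the heat taken up at constant pressure on reaching the saddle point. For this quantity the calculation has a barrier of 19.7 kcal/mol in enthalpy above the separated molecules at ωB97M-V/def2-TZVP//B3LYP-D3(BJ)/def2-SVP in the gas phase. Free energy opens with a barrier of 30.0 kcal/mol in free energy (harmonic, 1 atm) above the separated molecules at ωB97M-V/def2-TZVP//B3LYP-D3(BJ)/def2-SVP in the gas phase. Treating the low modes differently yields a barrier of 31.1 kcal/mol in free energy (low modes after Grimme, 1 atm) above the separated molecules at ωB97M-V/def2-TZVP//B3LYP-D3(BJ)/def2-SVP in the gas phase. Moving to the other standard state, the harmonic treatment yields a barrier of 28.1 kcal/mol in free energy (harmonic, 1 M) above the separated molecules at ωB97M-V/def2-TZVP//B3LYP-D3(BJ)/def2-SVP in the gas phase. The low-mode treatment at that standard state yields a barrier of 29.2 kcal/mol in free energy (low modes after Grimme, 1 M) above the separated molecules at ωB97M-V/def2-TZVP//B3LYP-D3(BJ)/def2-SVP in the gas phase.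

What happens when the method changes and the structures stay? In the calculation, level after level on the same structures (the saddle point and the minima on both sides, from B3LYP-D3(BJ)/def2-SVP), the barrier in electronic energy above the separated molecules in the gas phase reads 9.1 kcal/mol at B3LYP-D3(BJ)/def2-SVP, 12.4 kcal/mol at B3LYP/6-31G(d), 9.3 kcal/mol at B3LYP-D3(BJ)/def2-TZVP, 12.8 kcal/mol at PBE0-D3(BJ)/def2-SVP and 19.7 kcal/mol at ωB97M-V/def2-TZVP. Three of these also stand as shifts. With B3LYP-D3(BJ)/def2-SVP as the reference, B3LYP/6-31G(d)//B3LYP-D3(BJ)/def2-SVP gives a barrier, counted from the separated molecules, that is 3.3 kcal/mol higher, in electronic energy in the gas phase. Next, with B3LYP-D3(BJ)/def2-SVP as the reference, PBE0-D3(BJ)/def2-SVP//B3LYP-D3(BJ)/def2-SVP gives a barrier, counted from the separated molecules, that is 3.7 kcal/mol higher, in electronic energy in the gas phase. Then, with B3LYP-D3(BJ)/def2-SVP as the reference, B3LYP-D3(BJ)/def2-TZVP//B3LYP-D3(BJ)/def2-SVP moves the barrier, counted from the separated molecules, by no more than 0.2 kcal/mol, in electronic energy in the gas phase: the two values count as about the same.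

Where does the step lead? The calculation reports a -29.2 kcal/mol reaction energy in electronic energy between the minima at the two ends of the path at ωB97M-V/def2-TZVP//B3LYP-D3(BJ)/def2-SVP in the gas phase. Beside it stands a -36.1 kcal/mol reaction energy in electronic energy between the minima at the two ends of the path at B3LYP-D3(BJ)/def2-SVP in the gas phase. The separated molecules give a -28.0 kcal/mol reaction energy in electronic energy between the separate, relaxed molecules of the two sides at ωB97M-V/def2-TZVP//B3LYP-D3(BJ)/def2-SVP in the gas phase. The blind forecast of -45.0 kcal/mol for the reaction energy in electronic energy between the separate, relaxed molecules of the two sides at ωB97M-V/def2-TZVP//B3LYP-D3(BJ)/def2-SVP in the gas phase was 17.0 kcal/mol too low.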